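`[H]/N=[C:3](\N)[CH2:5][C:9](N)=[O:7]`

Which bonds have to be made and broken between C3, C5, C9 and O7 in `[H]/N=[C:3](\N)[CH2:5][C:9](N)=[O:7]>>[H]/N=[C:3](\N)[O:7][C:9](N)=[CH2:5]`? What changes in this step is this: a carbon-oxygen bond forms, a carbon-carbon bond breaks, a carbon-carbon single bond becomes a double bond and a carbon-oxygen double bond becomes a single bond; the class of this step holds steps that start from one molecule, taken from two public data sets and computed anew, that share one pattern of such changes with it. Of a structure only the changing bonds, and which of them have an atom in common, decide on membership; 10 non-hydrogen atoms is the largest member's size.

What is the starting molecule? It is one open chain of three carbons. C3, at one end, is an amidine carbon: it has a double bond to an imine nitrogen, which bears one hydrogen, and a single bond to an amino nitrogen. C9, at the other end, is a primary amide carbon, with a double bond to O7 and a single bond to an amino nitrogen. Between them stands C5, a methylene carbon bonded to both.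

Which atoms are joined anew? In the reactant, O7 and C3 lie three bonds apart along the chain, through C9 and C5. C3-O7 forms between them, and C3-C5 breaks. C9-C5 rises to a double bond, and C9-O7 drops to a single bond.

What shape do the reacting atoms take at the saddle point? There C3, C5, C9 and O7 form a ring of four atoms.

What is new in the product? O7 now bridges C3 and C9 through two single bonds. C5 is a terminal methylene carbon, double-bonded to C9 alone.

B3LYP-D3(BJ)/def2-SVP for energies, geometries and harmonic frequencies alike, an ideal gas at 298.15 K and 1 atm; in this class one molecule passes through the saddle point, and barriers count from the minimum at the reactant end of the path. From electronic to Gibbs free energy a barrier adds three changes: zero-point energy, thermal enthalpy, and entropy times minus the temperature. This step's barrier goes from 82.7 kcal/mol in electronic energy to 80.0 kcal/mol in free energy: by -2.7 kcal/mol. 244 of this class's steps give a median correction of -1.8 kcal/mol; their middle four fifths span -3.2 kcal/mol to -0.4 kcal/mol; the step told here lies inside that range. On a further step of the class take 1.8 kcal/mol off the electronic barrier and keep a margin of 1.4 kcal/mol: that held in at least four of five counted steps. The rule's answer for this step is 80.9 kcal/mol, the calculated barrier 80.0 kcal/mol; they part by 0.9 kcal/mol: inside the margin.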